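Look at this reaction with me: `CC[N+:8](=[CH2:1])[O-:3].Clc1cccc([C:9]#[CH:5])c1>>CC[N:8]1[CH2:1][C:9](c2cccc(Cl)c2)=[CH:5][O:3]1`. Which bonds have to be made, and which broken? C1-C9 and O3-C5 have to be made, and the drawing has no bond that breaks outright. The step drawn here, read from left to right, is a 1,3-dipolar cycloaddition of a nitrone to an alkyne. What do you have on the left? The nitrone is `[CH2:1]=[N+:8]([O-:3])CC`: N8 carries an ethyl group, a double bond to the methylene carbon C1 and a single bond to O3, with a formal plus charge on N8 and a formal minus charge on O3. The alkyne is `[CH:5]#[C:9]c1cccc(Cl)c1`: C5 is its terminal carbon and bears a hydrogen, and C9 bears a phenyl ring with a chlorine meta to the alkyne. And on the right? You have one neutral molecule, `CC[N:8]1[CH2:1][C:9](c2cccc(Cl)c2)=[CH:5][O:3]1`, with a ring of five atoms: N8, C1, C9, C5 and O3. C1-N8 drops to a single bond, and C9-C5, a triple bond on the left, is a double bond in the ring. Which end meets which? The methylene carbon C1 meets the aryl-bearing carbon C9, and O3 meets the hydrogen-bearing carbon C5. The geometries come from B3LYP-D3(BJ)/def2-SVP and stay the same at both levels; the comparison is of electronic energies in the gas phase; a reaction energy is the difference between the separate, relaxed molecules of the two sides. This step's reaction energy is -47.8 kcal/mol at M06-2X/def2-TZVP and -49.8 kcal/mol at ωB97M-V/def2-TZVP, a shift of -2.0 kcal/mol. For this class (416 counted steps), the shift has its median at -2.8 kcal/mol; -3.7 kcal/mol to -1.9 kcal/mol holds eight of ten; this step is among those counted and lies inside that span. For a further step of this class, take 2.8 kcal/mol off the value at M06-2X/def2-TZVP, and the result estimates that step's reaction energy at ωB97M-V/def2-TZVP; 0.9 kcal/mol is the margin, as far as that span reaches from the median; the margin is on the shift between the two levels alone, not on how accurate either level is. Applied to this step, the rule turns -47.8 kcal/mol into -50.6 kcal/mol (less 2.8 kcal/mol), against -49.8 kcal/mol at ωB97M-V/def2-TZVP; the two values lie 0.8 kcal/mol apart, inside the margin.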